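`CC(=O)OC[C:8]1=[CH:1][CH:3]=[CH:5][C@:6]1(C)[CH:4]=O`

The bond to make is C4-C5 and the bond to break is C4-C6 in `CC(=O)OC[C:8]1=[CH:1][CH:3]=[CH:5][C@:6]1(C)[CH:4]=O>>CC(=O)OC[C:8]1=[C:6](C)[C@@H:5]([CH:4]=O)[CH:3]=[CH:1]1`. The step drawn here, read from left to right, is a [1,5]-sigmatropic shift of an acyl group around a cyclopentadiene ring.

The reactant, `CC(=O)OC[C:8]1=[CH:1][CH:3]=[CH:5][C@:6]1(C)[CH:4]=O`, is built on a five-membered carbon ring, which runs C8, C1, C3, C5, C6 and closes back on C8. Its two ring double bonds are C1-C8 and C5-C3. C6 is the ring atom that has no double bond. It is a stereocentre with four carbon neighbours: C5 and C8 in the ring, a methyl group, and C4 outside the ring. C4 is the carbon of a formyl group and carries one hydrogen and a doubly bonded oxygen. C1, C3 and C5 each bear one hydrogen. C8 bears the side chain, a methylene group whose oxygen is tied to an acetyl group, which makes it an acetate ester.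

C5 and C6 are directly bonded, so the formyl group passes between neighbouring ring atoms. C4 leaves C6 as C4-C6 breaks and lands on C5 as the new C4-C5 bond forms. C4 keeps its hydrogen and its oxygen. The ring bonds change in the same step: C6-C8 rises to a double bond, C3-C1 rises to a double bond, C5-C3 drops to a single bond and C1-C8 drops to a single bond.

The product, `CC(=O)OC[C:8]1=[C:6](C)[C@@H:5]([CH:4]=O)[CH:3]=[CH:1]1`, is again a cyclopentadiene, now with double bonds at C6-C8 and C3-C1. C6 bears the methyl group, and C5 is the new stereocentre, bearing the formyl group and a hydrogen.

Electronic energies in the gas phase, barriers from the reactant at its lowest located minimum; both levels on geometries from B3LYP-D3(BJ)/def2-SVP. 13.8 kcal/mol at M06-2X/def2-TZVP, 15.2 kcal/mol at ωB97M-V/def2-TZVP: this step's barrier moves by +1.4 kcal/mol between the two. That move has a median of +1.6 kcal/mol in its class (136 steps computed alike) and runs from +1.2 kcal/mol to +1.9 kcal/mol in eight of ten: this step lies inside that span. In eight of ten or more of these steps the class's median, added to the barrier at M06-2X/def2-TZVP, gave the barrier at ωB97M-V/def2-TZVP to within 0.4 kcal/mol: on a next step of the class computed alike allow for that much. This step's own sum, 15.4 kcal/mol, misses its barrier at ωB97M-V/def2-TZVP by 0.2 kcal/mol: within the allowance; without the median added the miss is 1.4 kcal/mol; this step is one of the 136 steps counted.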